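`C[C:7](C)=[C:6]=O.c1csc([C:3]#[CH:1])c1>>C[C:7]1(C)[C:6](=O)[C:3](c2cccs2)=[CH:1]1`

`C[C:7](C)=[C:6]=O.FC(F)[C:3]#[CH:1]>>C[C:7]1(C)[C:6](=O)[C:3](C(F)F)=[CH:1]1`

Read from left to right, both reactions drawn here are of one class: each is a [2+2] cycloaddition of a ketene with an alkyne to a cyclobutenone.

One group separates the two structures: the substituent on C3 of the alkyne is a 2-thienyl group in the 2-thienyl member and a difluoromethyl group in the difluoromethyl member. Everything else in the drawings is shared. The ketene in both is dimethylketene, in which C7 bears two methyl groups and is double-bonded to C6, the carbonyl carbon. The alkyne in both is terminal: C1 carries a hydrogen and is triple-bonded to C3. The 2-thienyl group is a five-membered ring containing sulfur, joined to C3 through the ring carbon next to the sulfur; the difluoromethyl group is a single carbon bearing two fluorines and one hydrogen. Two bonds form, C7-C1 and C6-C3, and no bond breaks outright. C7-C6 drops to a single bond, and C3-C1 drops to a double bond. The varied group stands directly on a reacting atom, C3, the atom that gains the new bond to C6. Each product is a cyclobutenone, its four-membered ring made up of C7, C6, C3 and C1, with the varied group on C3, next to the carbonyl carbon.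

Each structure is the one optimised in the gas phase, with the solvent model added by a single-point calculation; the numbers compared are electronic energies at B3LYP-D3(BJ)/def2-SVP; the zero of both barriers is the separated molecules; gaps of 1.0 kcal/mol or less are left uncalled.

The 2-thienyl member comes to a barrier of 22.9 kcal/mol in the gas phase, the difluoromethyl member to one of 21.1 kcal/mol: the two lie 1.8 kcal/mol apart, and the difluoromethyl member has the lower barrier.

In a conductor-like polarizable continuum model of toluene one finds a barrier of 22.0 kcal/mol for the 2-thienyl member and of 20.7 kcal/mol for the difluoromethyl member; the gap is 1.3 kcal/mol, and the lower barrier is the difluoromethyl member's.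

The 2-thienyl member's barrier moves by -0.9 kcal/mol from the gas phase to the conductor-like model of toluene, the difluoromethyl member's by -0.4 kcal/mol: the gap (the difluoromethyl member's barrier less the 2-thienyl member's) goes from -1.8 kcal/mol to -1.3 kcal/mol and so moves by 0.5 kcal/mol.

Taking the counted pairs of the class together, 71 pairs of 65 reactions, a barrier's move has a median size of 0.8 kcal/mol, a gap's move one of 0.3 kcal/mol, and eight of ten gaps move by no more than 0.8 kcal/mol; where the gap is called in the gas phase, in 60 pairs, the order holds in the conductor-like model of toluene in 58, turns in none and is too close to call in 2; this pair is one of those counted.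

For a further pair of this class, the gap in the gas phase carries over to the conductor-like model of toluene as it is, within 0.8 kcal/mol in eight cases of ten; a barrier by itself moves by 0.8 kcal/mol in the median, at least twice as far as a gap (0.3 kcal/mol); the 0.8 kcal/mol comes from the spread of the gaps' moves and says nothing of the error of the continuum model.

This pair's own move of the gap, 0.5 kcal/mol, lies within the 0.8 kcal/mol that covers eight cases of ten; the order of the two holds, with the difluoromethyl member the lower in the gas phase as in the conductor-like model of toluene.

How often such an estimate holds was counted on some computed cases of the class; for further cases it may hold less often.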